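Two molecules, and two ways to join them. The nitrile oxide `Br[C:5]#[N+:3][O-:6]` has a chain of three atoms: C5, carrying the bromine, then N3, then O6. The enone `CC(=O)/[CH:2]=[CH:9]/Cl` has a double bond C2-C9, with the acetyl group on C2 and the chlorine on C9. Each end of the chain, C5 and O6, needs a carbon of that double bond, and there are two ways to hand them out from the same pair of reagents.

On the acetyl-bearing carbon at oxygen path, O6-C2 forms and C5-C9 forms, and the product is `CC(=O)[C@H:2]1[O:6][N:3]=[C:5](Br)[C@@H:9]1Cl`. On the acetyl-bearing carbon at carbon path the partners swap: C5-C2 forms and O6-C9 forms, and the product is `CC(=O)[C@H]1C(Br)=NO[C@@H]1Cl`. Written out with labels, the two reactions are `Br[C:5]#[N+:3][O-:6].CC(=O)/[CH:2]=[CH:9]/Cl>>CC(=O)[C@H:2]1[O:6][N:3]=[C:5](Br)[C@@H:9]1Cl` and `Br[C:5]#[N+:3][O-:6].CC(=O)/[CH:2]=[CH:9]/Cl>>CC(=O)[C@H:2]1[C:5](Br)=[N:3][O:6][C@@H:9]1Cl`.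

Several things are common to both. Each product is a five-membered ring of C2, C9, C5, N3 and O6. In each, C2-C9 drops to a single bond, and C5-N3, drawn triple at the start, is drawn double in the product. What differs is who ends up next to whom. In one ring the acetyl-bearing carbon is bonded to oxygen and the chlorine-bearing carbon to C5. In the other ring the chlorine-bearing carbon is bonded to oxygen and the acetyl-bearing carbon to C5.

For someone who wants one of these two rings, three things are open. Which pairing has the lower barrier? What sets the two transition states apart? And how do the two products compare in energy?

Now to the transition states. By bond order is meant the Wiberg bond order in the IAO basis, by charge the IAO charge, at B3LYP-D3(BJ)/def2-SVP. On each path the reacting atoms form a ring of five atoms, with the acetyl carbonyl group s-cis to the reacting double bond, and the transition state is early in both paths.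

Take the acetyl-bearing carbon at oxygen path. Here C2 is bonding to O6 and C9 to C5, and at its transition state the calculation shows a charge of -0.18 e on C2 at the transition state of the acetyl-bearing carbon at oxygen path beside a charge of -0.13 e on C9. Now the acetyl-bearing carbon at carbon path, where the partners are swapped: C2 is bonding to C5 and C9 to O6. Its transition state has a charge of -0.22 e on C2 at the transition state of the acetyl-bearing carbon at carbon path and a charge of -0.09 e on C9.

How high is each barrier? Energies are given in electronic energy at ωB97M-V/def2-TZVP//B3LYP-D3(BJ)/def2-SVP in the gas phase, unless something else is named, and a barrier is counted from the separated molecules. Both paths start from the same two molecules. Setting the two side by side, from the acetyl-bearing carbon at carbon path to the acetyl-bearing carbon at oxygen path the barrier in electronic energy above the separated molecules at ωB97M-V/def2-TZVP//B3LYP-D3(BJ)/def2-SVP in the gas phase goes down by 1.5 kcal/mol, from 10.5 kcal/mol to 9.0 kcal/mol. The acetyl-bearing carbon at oxygen path is favoured over the acetyl-bearing carbon at carbon path, of the paths computed.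

What sets the two transition states apart? The two paths are about the same in the mean share of their change in bond order that the two forming bonds have made and the charge on O6, all at the transition state. Two further questions remain on these structures. How evenly are the two new bonds moving at each transition state? The synchronicity at the transition state of the acetyl-bearing carbon at oxygen path, 0.79, is smaller than that at the transition state of the acetyl-bearing carbon at carbon path, 0.89. C5 is bonded to C9 on one path and to C2 on the other. What charge does it carry in each case? The charge on C5 at the transition state of the acetyl-bearing carbon at oxygen path, -0.10 e, is more positive than that at the transition state of the acetyl-bearing carbon at carbon path, -0.13 e.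

Then the products, two isomers built from the same atoms. How do they compare? The reaction energy in electronic energy between the separate, relaxed molecules of the two sides at ωB97M-V/def2-TZVP//B3LYP-D3(BJ)/def2-SVP in the gas phase on the acetyl-bearing carbon at oxygen path, -54.2 kcal/mol, is higher than that on the acetyl-bearing carbon at carbon path, -55.6 kcal/mol. Last comes a second pair of barriers, from the method behind the optimised structures: the barrier in electronic energy above the separated molecules at B3LYP-D3(BJ)/def2-SVP in the gas phase on the acetyl-bearing carbon at oxygen path, 4.2 kcal/mol, is lower than that on the acetyl-bearing carbon at carbon path, 5.6 kcal/mol.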